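Study note on one step, drawn with its labels: `O=[C:4]1[CH2:6][C@@:8](c2c(F)c(F)c(F)c(F)c2F)(C(F)(F)F)[O:7]1>>O=[C:4]=[O:7].Fc1c(F)c(F)c([C:8](C(F)(F)F)=[CH2:6])c(F)c1F`.

The forecaster reasoned that the carbon-oxygen bond of this ring should stretch ahead of the carbon-carbon bond. It reasoned that the departing oxygen could carry the developing negative charge, while the ring carbon would take on some positive character.

The step drawn here, read from left to right, is a loss of carbon dioxide from a beta-lactone ([2+2] cycloreversion to an alkene).

Reading the drawing for myself, so that I can redo this later. The ring of the reactant `O=[C:4]1[CH2:6][C@@:8](c2c(F)c(F)c(F)c(F)c2F)(C(F)(F)F)[O:7]1` has four atoms. Going round it by label: C4 is joined to C6, C6 to C8, C8 to O7, and O7 back to C4. C4 is the carbonyl carbon and keeps its outer oxygen. C6 is the methylene end. C8 bears the trifluoromethyl group and the pentafluorinated aryl group, and it keeps both of them. Two bonds break: C6-C4 and C8-O7. C6-C8 rises to a double bond, and O7-C4 rises to a double bond. On the right stand carbon dioxide, `O=C=O`, and the alkene `C=C(c1c(F)c(F)c(F)c(F)c1F)C(F)(F)F`.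

Back to the forecast. The forecaster pictured one concerted but asynchronous fragmentation. It thought that both groups on C8 were strongly electron-withdrawing and would strongly disfavour positive charge there. That should compress the asynchronicity, and the forecaster expected a smaller gap between the two bonds than a lactone with donor groups at C8 would show. The forecaster judged that the same groups would offer little conjugative help to the developing double bond. The barrier should therefore sit on the higher side for this class, and the forecaster concluded that the step would need a high climb. The transition state was expected to be central, with both bonds stretched and neither of them broken. C8-O7 was expected to be the longer of the two there, with C6-C4 somewhat shorter. The forecaster argued that a strongly downhill step should keep the saddle from sitting late.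

Now the calculation, conventions first: the level is ωB97M-V/def2-TZVP//B3LYP-D3(BJ)/def2-SVP in the gas phase and the energies are given in free energy (harmonic, 1 M), unless something else is named; a barrier is counted from the minimum at the reactant end of the path.

How high is the climb? It comes out as a barrier of 42.5 kcal/mol in free energy (harmonic, 1 M) above the minimum at the reactant end of the path at ωB97M-V/def2-TZVP//B3LYP-D3(BJ)/def2-SVP in the gas phase. The blind forecast of 37.0 kcal/mol for the barrier in free energy (harmonic, 1 M) above the minimum at the reactant end of the path at ωB97M-V/def2-TZVP//B3LYP-D3(BJ)/def2-SVP in the gas phase came out 5.5 kcal/mol too low.

The step from end to end comes to a reaction energy of -24.2 kcal/mol in free energy (harmonic, 1 M) between the minima at the two ends of the path at ωB97M-V/def2-TZVP//B3LYP-D3(BJ)/def2-SVP in the gas phase.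

Next the geometry, one breaking bond at a time, starting with the carbon-carbon bond. The optimised reactant has C6-C4 measuring 1.53 Å at the reactant end of the path. The optimised transition state has C6-C4 measuring 1.75 Å at the transition state. The forecast of 1.92 Å for C6-C4 came out 0.17 Å too long.

Then the carbon-oxygen bond. The reactant has C8-O7 measuring 1.46 Å at the reactant end of the path, and the transition state has C8-O7 measuring 2.19 Å at the transition state. The forecast of 2.08 Å for C8-O7 came out 0.11 Å too short, which counts as a hit.

Now the bond orders, with their own convention: the bond orders are of Wiberg's kind, in the IAO basis and the charges are IAO charges, at B3LYP-D3(BJ)/def2-SVP.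

What do the two breaking bonds look like at the top of the climb? The calculation has a bond order of 0.59 for C6-C4 at the transition state and a bond order of 0.18 for C8-O7. The two bonds on their way to double bonds stand at a bond order of 1.23 for C6-C8 and a bond order of 1.47 for O7-C4.

How far has each breaking bond come? C6-C4 has made 37% of its change in bond order, and C8-O7 has made 80% of its change in bond order. At the transition state, C8-O7 is further along than C6-C4. The path has a single stage. The two breaking bonds have made 59% of their change in bond order on average at the transition state. The blind forecast that the transition state would be central holds: this is a central transition state.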